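In `C[C:8](=[CH2:7])/[CH:9]=[CH:2]/C.CC(=O)[C:5]#[CH:3]>>CC(=O)[C:5]1=[CH:3][C@@H:2](C)[CH:9]=[C:8](C)[CH2:7]1` the bonds to be made are C7-C5 and C2-C3, and no bond has to break outright. C7 is the methylene end of the diene and C2 its other end, the carbon that carries a methyl group; C5 is the alkyne carbon that carries the acetyl group, and C3 is the alkyne carbon that carries hydrogen. C7-C8 and C9-C2 drop to single bonds, C8-C9 rises to a double bond, and C5-C3, a triple bond in `[CH:3]#[C:5]C(C)=O`, stands as a double bond in `CC(=O)[C:5]1=[CH:3][C@@H:2](C)[CH:9]=[C:8](C)[CH2:7]1`. The product ring runs through C5, C3, C2, C9, C8 and C7, six atoms in all. At the transition state the reacting atoms form a ring of six atoms. As drawn, from left to right, this step is a Diels-Alder reaction with an alkyne as the dienophile. Turning an acyl group about its bond to the alkyne carbon can give more than one saddle point, and only one of them is given here, so its barrier is not shown to be the lowest; in a check of twelve reactions of ester and ketone alkynes (b3lyp-d3bj with def2-svp, three starts each, one group turned) two or three were found, the next about as high as the lowest on ten.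

How high is this saddle point? Is that one number or several, and what separates them? From where is the count to start?

A convention comes first: energies are given in electronic energy at ωB97M-V/def2-TZVP//B3LYP-D3(BJ)/def2-SVP in the gas phase and a barrier is counted from the separated molecules, unless something else is named. The saddle point has a barrier that comes to 18.5 kcal/mol above the separated molecules, in electronic energy at ωB97M-V/def2-TZVP//B3LYP-D3(BJ)/def2-SVP in the gas phase. Zero-point energy is the next term to enter, and with it the calculation reports a barrier that comes to 19.3 kcal/mol above the separated molecules, in electronic energy with zero-point energy at ωB97M-V/def2-TZVP//B3LYP-D3(BJ)/def2-SVP in the gas phase. The enthalpy of activation is the difference in enthalpy between the transition state and the reactants from which the count starts. The same saddle point then shows a barrier that comes to 18.9 kcal/mol above the separated molecules, in enthalpy at ωB97M-V/def2-TZVP//B3LYP-D3(BJ)/def2-SVP in the gas phase.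

Free energy comes next, and here both the low modes and the standard state enter. Four values stand side by side, one for each pairing of the two. The harmonic treatment yields a barrier that comes to 31.6 kcal/mol above the separated molecules, in free energy (harmonic, 1 atm) at ωB97M-V/def2-TZVP//B3LYP-D3(BJ)/def2-SVP in the gas phase. Changing the standard state from pressure to concentration leaves a barrier that comes to 29.7 kcal/mol above the separated molecules, in free energy (harmonic, 1 M) at ωB97M-V/def2-TZVP//B3LYP-D3(BJ)/def2-SVP in the gas phase. Treating the low modes after Grimme yields a barrier that comes to 32.5 kcal/mol above the separated molecules, in free energy (low modes after Grimme, 1 atm) at ωB97M-V/def2-TZVP//B3LYP-D3(BJ)/def2-SVP in the gas phase. At the concentration standard state the same treatment gives a barrier that comes to 30.6 kcal/mol above the separated molecules, in free energy (low modes after Grimme, 1 M) at ωB97M-V/def2-TZVP//B3LYP-D3(BJ)/def2-SVP in the gas phase.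

All of these figures start from the separated molecules. The two partners also form a complex, the minimum at the reactant end of the path, and that minimum is a starting point of its own. How high is the saddle point when counted from there? The calculation has a barrier that comes to 19.4 kcal/mol above the complex of the two partners, in electronic energy at ωB97M-V/def2-TZVP//B3LYP-D3(BJ)/def2-SVP in the gas phase. The free energy at the concentration standard state gives a barrier that comes to 23.0 kcal/mol above the complex of the two partners, in free energy (harmonic, 1 M) at ωB97M-V/def2-TZVP//B3LYP-D3(BJ)/def2-SVP in the gas phase. How far apart do the two zeros lie? Counted from the complex of the two partners the barrier in electronic energy at B3LYP-D3(BJ)/def2-SVP in the gas phase is 1.8 kcal/mol higher than counted from the separated molecules. Keep basis-set superposition in mind: with a double-zeta basis, partners that sit close use each other's basis functions, so the complex and the saddle point both come out a few kcal/mol too low relative to the separated molecules.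

Where does the step lead? The step has a reaction energy that comes to -66.7 kcal/mol between the minima at the two ends of the path, in electronic energy at B3LYP-D3(BJ)/def2-SVP in the gas phase. The path has a reaction energy that comes to -64.9 kcal/mol between the minima at the two ends of the path, in electronic energy at ωB97M-V/def2-TZVP//B3LYP-D3(BJ)/def2-SVP in the gas phase.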